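`O[CH:6]=[O:4].C/[N:1]=[CH:8]/C`

Which bonds have to be made and broken between N1, C6, O4 and C8 in `O[CH:6]=[O:4].C/[N:1]=[CH:8]/C>>C[N:1]1[CH:6](O)[O:4][CH:8]1C`, and what do I allow for on the barrier of a step like it?

The steps of one class all share one pattern of changing bonds between the same elements; in this step a carbon-nitrogen bond forms, a carbon-oxygen bond forms, a carbon-nitrogen double bond becomes a single bond and a carbon-oxygen double bond becomes a single bond; the members are steps that start from two molecules, taken from a public data set and computed anew. Membership goes by the changing bonds and by which of them share an atom, not by what else the molecules bear; the largest member has 9 non-hydrogen atoms.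

Let us take the two molecules in turn. One is formic acid: C6 carries a hydrogen and a hydroxyl group and is double-bonded to O4. The other is an imine: N1 carries a methyl group and is double-bonded to C8, and C8 carries a hydrogen and a methyl group. Now the bonds between them. N1-C6 forms between the imine nitrogen and the acid carbon, and C8-O4 forms between the imine carbon and the oxygen of the acid's double bond. C6-O4 drops to a single bond, and C8-N1 drops to a single bond. Two bonds form, and no bond breaks outright. At the saddle point the reacting atoms form a ring of four atoms.

The product is new in its four-membered ring, which runs through N1, C6, O4 and C8. Within it, N1 bears a methyl group, C6 a hydroxyl group and a hydrogen, and C8 a methyl group and a hydrogen.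

On geometries from B3LYP-D3(BJ)/def2-SVP throughout: electronic energies in the gas phase, with barriers from the separated molecules. From M06-2X/def2-TZVP to ωB97M-V/def2-TZVP this step's barrier goes from 52.1 kcal/mol to 50.8 kcal/mol: by -1.3 kcal/mol. Its class, 88 steps computed alike, has a median of -1.5 kcal/mol for that change, with eight of ten from -2.3 kcal/mol to -0.9 kcal/mol: this step lies inside that span. In eight of ten or more of these steps the class's median, added to the barrier at M06-2X/def2-TZVP, gave the barrier at ωB97M-V/def2-TZVP to within 0.8 kcal/mol: on a next step of the class computed alike allow for that much. Two distances for this step: 1.3 kcal/mol between its barriers at M06-2X/def2-TZVP and at ωB97M-V/def2-TZVP as they stand, 0.2 kcal/mol once the median is added (50.6 kcal/mol): the latter is within the allowance. The 88 steps counted include this step.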